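At the reactant end of the path, before any bond has started to change, two separate molecules are present: the sulfine `CC/[C:5](C)=[S+:1]/[O-:2]` and the alkyne `FC(F)(F)[C:6]#[CH:3]`. The reaction as drawn runs `CC/[C:5](C)=[S+:1]/[O-:2].FC(F)(F)[C:6]#[CH:3]>>CC[C@@:5]1(C)[S:1][O:2][C:6](C(F)(F)F)=[CH:3]1`. The step drawn here, read from left to right, is a 1,3-dipolar cycloaddition of a sulfine (a thiocarbonyl oxide) to an alkyne.

In the sulfine a chain of three atoms runs C5, S1, O2. C5 is joined to S1 by a double bond and S1 to O2 by a single bond; S1 carries a formal positive charge and O2 a formal negative charge. C5 bears two alkyl groups, one methyl and one ethyl, and no hydrogen. S1 has no substituent beyond C5 and O2, and O2 is terminal, bonded to S1 alone. In the alkyne, C3 and C6 are joined by a triple bond. C3 is the terminal carbon and carries one hydrogen. C6 carries the trifluoromethyl group, whose carbon holds three fluorine atoms.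

The two ends of the chain, C5 and O2, are the atoms that meet the alkyne. Two new bonds form, C5-C3 and O2-C6. The labels fix their placement: the carbon end of the sulfine goes to the hydrogen-bearing carbon of the alkyne, and the oxygen end goes to the carbon with the trifluoromethyl group. No bond between the labelled atoms breaks. C5-S1, a double bond in the sulfine, drops to a single bond. C3-C6, a triple bond in the alkyne, is a double bond in the product. S1-O2 is drawn as a single bond on both sides of the arrow. At the saddle point the reacting atoms form a ring of five atoms: S1, O2, C6, C3 and C5.

The product `CC[C@:5]1(C)[CH:3]=[C:6](C(F)(F)F)[O:2][S:1]1` is a neutral molecule with a five-membered ring, in which the atoms run S1, O2, C6, C3, C5 and back to S1. The formal charges of the sulfine are absent from it. C5 now bears four different substituents, the methyl group, the ethyl group, S1 and C3, and the product is drawn with one configuration at this centre. C6 bears O2 and the trifluoromethyl group, and C3 keeps its hydrogen.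

A bond's progress is the share made of its change in Wiberg bond order from end to end of the path; the energies, electronic, in the gas phase, at B3LYP-D3(BJ)/def2-SVP, count from the complex of the two partners. This step's barrier is 16.9 kcal/mol and its reaction energy -59.7 kcal/mol. The saddle point has C5-C3 at 2.25 Å (bond order 0.32) and O2-C6 at 2.11 Å (bond order 0.30). The 405 steps of its class, computed alike, have a median of 30% for how far the two forming bonds have come at the saddle point, and eight of ten lie between 28% and 31%; here it is 29% on the mean: this step lies at the lower edge of that span, within a point of its end. These steps split at their median reaction energy, -57.5 kcal/mol: the more downhill half has its saddle points at a median of 29%, the other half at 30%: within a point of each other: in this class the two halves do not part; this step is of the more downhill half. Its class beside two others computed alike, in the order of their median reaction energies; each gives that median and the median of how far the bonds have come at the saddle points: this step's own class, 405 steps: -57.5 kcal/mol, 30%; 2,117 steps of the kind a Claisen-type [3,3]-sigmatropic rearrangement of an allyl vinyl or allyl aryl ether, sulfide or amine: -16.3 kcal/mol, 44%; 333 steps of the kind a cheletropic loss of carbon monoxide from a cyclic ketone to a diene: +28.4 kcal/mol, 58%. On a next step of this step's class allow for 2 points to either side of the class's median: eight of ten or more of its steps lie within that. A basis as small as def2-SVP describes oxidised sulfur poorly. On the same geometries the more reliable ωB97M-V/def2-TZVP gives this step a barrier of 23.7 kcal/mol and a reaction energy of -51.0 kcal/mol. At ωB97M-V/def2-TZVP the median reaction energy for this step's class would be about -50 kcal/mol in place of -57.5 kcal/mol.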